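In `N#C[C:5]1=[C:9](Oc2ccccc2)[C@H:2]2[CH:4]=[CH:7][C@@H:8]1O2` the cyano group sits on C5 and the phenoxy group on C9, and these two carbons share a double bond. C2 lies next to C9 and C8 lies next to C5, and the ring oxygen bridges C2 and C8. The step as drawn is `N#C[C:5]1=[C:9](Oc2ccccc2)[C@@H:2]2O[C@H:8]1[CH:7]=[CH:4]2>>N#C[c:5]1[c:9](Oc2ccccc2)[cH:2]o[cH:8]1.[CH:4]#[CH:7]`.

As drawn, from left to right, this step is a retro-Diels-Alder loss of an alkyne from a 7-oxanorbornadiene to a furan.

The bonds C2-C4 and C8-C7 break. C4 and C7 leave as `C#C`, and the other five ring atoms remain as the furan `N#Cc1cocc1Oc1ccccc1`.

What should a chemist make of this from the drawing alone? The forecaster judged an alkyne a poor partner in this kind of step, costlier to form than an alkene. It reasoned that the cyano and phenoxy groups would not change the barrier by much. The forecaster argued that trading two carbon-carbon single bonds for two extra pi bonds would cost energy. It expected the opening of the bicycle and the new furan ring to pay back only part of that cost, and it concluded that the products would lie above the reactant.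

Now for the numbers: Barriers are counted from the reactant at its lowest located minimum; unless something else is named they are given in electronic energy, in the gas phase, at ωB97M-V/def2-TZVP//B3LYP-D3(BJ)/def2-SVP. The climb comes out as a 46.1 kcal/mol barrier in electronic energy above the reactant at its lowest located minimum at ωB97M-V/def2-TZVP//B3LYP-D3(BJ)/def2-SVP in the gas phase. The blind forecast of 32.0 kcal/mol for the barrier in electronic energy above the reactant at its lowest located minimum at ωB97M-V/def2-TZVP//B3LYP-D3(BJ)/def2-SVP in the gas phase was 14.1 kcal/mol too low.

Zero-point energy comes in next and brings a 42.7 kcal/mol barrier in electronic energy with zero-point energy above the reactant at its lowest located minimum at ωB97M-V/def2-TZVP//B3LYP-D3(BJ)/def2-SVP in the gas phase. Enthalpy stands beside it, with a 43.3 kcal/mol barrier in enthalpy above the reactant at its lowest located minimum at ωB97M-V/def2-TZVP//B3LYP-D3(BJ)/def2-SVP in the gas phase.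

The free energy of activation is the free-energy gap between the saddle point and the reactant, the quantity that governs how fast a step runs. For this saddle point the calculation reports a 42.6 kcal/mol barrier in free energy (harmonic, 1 atm) above the reactant at its lowest located minimum at ωB97M-V/def2-TZVP//B3LYP-D3(BJ)/def2-SVP in the gas phase. The treatment of low modes after Grimme gives a 42.4 kcal/mol barrier in free energy (low modes after Grimme, 1 atm) above the reactant at its lowest located minimum at ωB97M-V/def2-TZVP//B3LYP-D3(BJ)/def2-SVP in the gas phase. A change of standard state brings a 42.6 kcal/mol barrier in free energy (harmonic, 1 M) above the reactant at its lowest located minimum at ωB97M-V/def2-TZVP//B3LYP-D3(BJ)/def2-SVP in the gas phase and a 42.4 kcal/mol barrier in free energy (low modes after Grimme, 1 M) above the reactant at its lowest located minimum at ωB97M-V/def2-TZVP//B3LYP-D3(BJ)/def2-SVP in the gas phase.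

The minimum at the reactant end of the path serves as a second starting point, with a 46.1 kcal/mol barrier in electronic energy above the minimum at the reactant end of the path at ωB97M-V/def2-TZVP//B3LYP-D3(BJ)/def2-SVP in the gas phase.

That leaves where the step leads. The step has a 17.0 kcal/mol reaction energy in electronic energy between the minima at the two ends of the path at B3LYP-D3(BJ)/def2-SVP in the gas phase. It also shows a 19.7 kcal/mol reaction energy in electronic energy between the minima at the two ends of the path at ωB97M-V/def2-TZVP//B3LYP-D3(BJ)/def2-SVP in the gas phase. The calculation then finds a 24.0 kcal/mol reaction energy in electronic energy between the separate, relaxed molecules of the two sides at ωB97M-V/def2-TZVP//B3LYP-D3(BJ)/def2-SVP in the gas phase. The blind forecast of 8.0 kcal/mol for the reaction energy in electronic energy between the separate, relaxed molecules of the two sides at ωB97M-V/def2-TZVP//B3LYP-D3(BJ)/def2-SVP in the gas phase was 16.0 kcal/mol too low.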